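`Fc1cccc([N:9]=[N+:1]=[N-:4])c1.COC[C:5]#[CH:7]>>COC[c:5]1[n:9](-c2cccc(F)c2)[n:1][n:4][cH:7]1`

`Fc1ccc([N:9]=[N+:1]=[N-:4])cc1.COC[C:5]#[CH:7]>>COC[c:5]1[n:9](-c2ccc(F)cc2)[n:1][n:4][cH:7]1`

Each of the two reactions drawn here, read from left to right, is a 1,3-dipolar cycloaddition of an azide to an alkyne.

What stays the same in the 3-fluorophenyl member and the 4-fluorophenyl member is the alkyne and the reacting part of the azide. The alkyne is methyl propargyl ether: its terminal carbon, C7, carries a hydrogen, and its internal carbon, C5, carries a methoxymethyl group. The azide is a chain of three nitrogens on a phenyl ring. N9 is bonded to a ring carbon, N1 is the central nitrogen with a formal positive charge, and N4 is the terminal nitrogen with a formal negative charge.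

In both reactions, N9-C5 forms and N4-C7 forms, and the drawing shows no bond that breaks. C5 and C7 stay bonded to each other, as do N9, N1 and N4 along their chain, and these atoms make up the new ring.

The members differ in one place, the fluorine on the phenyl ring attached to N9. In the 3-fluorophenyl member it stands meta to the ring carbon bonded to N9, and in the 4-fluorophenyl member it stands para to that carbon. In neither member does it sit on a reacting atom or on an atom next to one.

Each product is a triazole, a five-membered ring of three nitrogens and two carbons. In it, the fluorophenyl group on N9 and the methoxymethyl group on C5 stand on neighbouring ring atoms, and C7 keeps its hydrogen.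

Both levels are asked on one set of geometries, optimised at B3LYP-D3(BJ)/def2-SVP; a gap is called only where it is larger than 1.0 kcal/mol; the zero of both barriers is the separated molecules; the numbers compared are electronic energies in the gas phase.

The 3-fluorophenyl member's barrier stands at 12.7 kcal/mol and the 4-fluorophenyl member's at 10.1 kcal/mol at B3LYP-D3(BJ)/def2-SVP; between the two lies a gap of 2.6 kcal/mol, the 4-fluorophenyl member being the lower.

At B3LYP-D3(BJ)/def2-TZVP the barrier is 16.1 kcal/mol for the 3-fluorophenyl member and 15.0 kcal/mol for the 4-fluorophenyl member, a gap of 1.1 kcal/mol with the 4-fluorophenyl member as the lower.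

Set against B3LYP-D3(BJ)/def2-SVP, B3LYP-D3(BJ)/def2-TZVP moves the 3-fluorophenyl member's barrier by +3.4 kcal/mol and the 4-fluorophenyl member's by +4.9 kcal/mol; with its sign, as the 4-fluorophenyl member's barrier less the 3-fluorophenyl member's, the gap reads -2.6 kcal/mol and then -1.1 kcal/mol: a move of 1.5 kcal/mol.

Taking the counted pairs of the class together, 420 pairs of 327 reactions, by size, the median move is 3.9 kcal/mol for a barrier and 0.3 kcal/mol for a gap, and eight gaps of ten move by 0.7 kcal/mol or less; among the 226 pairs with a called gap at B3LYP-D3(BJ)/def2-SVP the order is the same at B3LYP-D3(BJ)/def2-TZVP for 183, the other way round for 1 and too close to call for 42; the count holds this pair too.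

Turning to a further pair of the class, the gap at B3LYP-D3(BJ)/def2-SVP stands for the gap at B3LYP-D3(BJ)/def2-TZVP, give or take 0.7 kcal/mol in eight cases of ten; against a gap's 0.3 kcal/mol, a barrier's own median move is 3.9 kcal/mol: twice as much or more; the 0.7 kcal/mol comes from the spread of the gaps' moves and holds nothing of the error of either level.

This pair's gap moves by 1.5 kcal/mol, beyond the 0.7 kcal/mol that eight of ten keep; the pair's order holds: the 4-fluorophenyl member has the lower barrier at B3LYP-D3(BJ)/def2-SVP and at B3LYP-D3(BJ)/def2-TZVP.

How often such an estimate holds was counted on some computed cases of the class; for further cases it may hold less often.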